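`CC(=O)[N-:3]/[N+:2](C)=[N:9]/C(F)F.FC(F)[C:6]#[CH:8]>>CC(=O)[N:3]1[N:2](C)[N:9](C(F)F)[C:6](C(F)F)=[CH:8]1`

`CC(=O)[N-:3]/[N+:2](C)=[N:9]/C(F)F.Br[C:6]#[CH:8]>>CC(=O)[N:3]1[N:2](C)[N:9](C(F)F)[C:6](Br)=[CH:8]1`

Each of the two reactions drawn here, read from left to right, is a 1,3-dipolar cycloaddition of an azimine to an alkyne.

The single change between the two structures sits on C6 of the alkyne: the difluoromethyl member carries a difluoromethyl group there, the bromo member a bromine atom. Everything else in the two drawings is the same. The azimine, common to both members, is a chain of three nitrogens. N3 carries an acetyl group and a formal negative charge, N2 in the middle carries a methyl group and a formal positive charge, and N9, double-bonded to N2, carries a difluoromethyl group of its own. The alkyne is terminal: C6 and C8 share a triple bond, and C8 bears a hydrogen. In both members two bonds form, N9-C6 and N3-C8, one at each end of the nitrogen chain, and no bond breaks as drawn. N9-N2 drops to a single bond, and C6-C8, triple in the alkyne, is a double bond in the product. The changed group stands directly on a reacting atom: C6 takes up the new bond to N9, and its other neighbours are C8 and that group. Each product is a neutral five-membered ring of N3, N2, N9, C6 and C8, with the acetyl group on N3, the methyl group on N2, a difluoromethyl group on N9 and a hydrogen on C8. C6 keeps the varied group: a difluoromethyl group in the product of the difluoromethyl member, a bromine atom in that of the bromo member.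

The barriers are told in electronic energy, all of them at B3LYP-D3(BJ)/def2-SVP; the energies in both media rest on the geometries optimised in the gas phase; a gap is called only where it is larger than 1.0 kcal/mol; either member's barrier starts from the separated molecules.

The barriers in the gas phase are 3.7 kcal/mol for the difluoromethyl member and 7.5 kcal/mol for the bromo member; between the two lies a gap of 3.8 kcal/mol, the difluoromethyl member being the lower.

In a conductor-like polarizable continuum model of toluene, the difluoromethyl member has a barrier of 5.1 kcal/mol and the bromo member one of 8.6 kcal/mol, a gap of 3.5 kcal/mol with the difluoromethyl member as the lower.

Going from the gas phase to the conductor-like model of toluene, the barrier of the difluoromethyl member moves by +1.4 kcal/mol, that of the bromo member by +1.1 kcal/mol; with its sign, as the bromo member's barrier less the difluoromethyl member's, the gap reads +3.8 kcal/mol and then +3.5 kcal/mol: a move of 0.3 kcal/mol.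

With 532 pairs of 359 reactions of this class counted, by size, the median move is 2.0 kcal/mol for a barrier and 0.6 kcal/mol for a gap, and eight gaps of ten move by 1.2 kcal/mol or less; of the 355 pairs whose gap is called in the gas phase, the order is kept in the conductor-like model of toluene by 325, turned round by 2 and too close to call for 28; this pair is among those counted.

For a further pair of this class, the gap in the gas phase carries over to the conductor-like model of toluene as it is, within 1.2 kcal/mol in eight cases of ten; the barriers themselves move at least twice as far: 2.0 kcal/mol in the median against 0.6 kcal/mol; none of these numbers says how accurate the continuum model is.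

The gap of this pair moves by 0.3 kcal/mol, which lies within the 1.2 kcal/mol of eight in ten; the order of the two holds, with the difluoromethyl member the lower in the gas phase as in the conductor-like model of toluene.

How often such an estimate holds was counted on some computed cases of the class; for further cases it may hold less often.

The gas-phase barriers are better taken from ωB97M-V/def2-TZVP, which on the same geometries gives 11.0 kcal/mol for the difluoromethyl member and 14.0 kcal/mol for the bromo member.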